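`Br[C:4]([CH:1]=[CH2:9])=[CH2:5].c1cc(C[CH:2]=[O:6])ccn1`

Student: I keep seeing several numbers for the barrier of this step, so which one is the barrier?

Start with the ring of six reacting atoms, which runs C9, C1, C4, C5, O6, C2 and back to C9. C9, C1, C4 and C5 belong to the diene, while C2 and O6 belong to the carbonyl group of the aldehyde. The step as drawn is `Br[C:4]([CH:1]=[CH2:9])=[CH2:5].c1cc(C[CH:2]=[O:6])ccn1>>Br[C:4]1=[CH:1][CH2:9][C@H:2](Cc2ccncc2)[O:6][CH2:5]1`. Two bonds form, C9-C2 and C5-O6. C1-C4 rises to a double bond. C9-C1, C4-C5 and C2-O6 each drop to a single bond. The step drawn here, read from left to right, is a hetero-Diels-Alder reaction of a diene with a heterodienophile.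

Now your question splits in two. Which kind of energy do we quote, and from which starting point do we count?

We need a setting for the opening number: the setting, unless another is named: electronic energy, ωB97M-V/def2-TZVP//B3LYP-D3(BJ)/def2-SVP, the gas phase, with a barrier measured from the separated molecules. The path computed for this step runs through the exo saddle point, though the endo one is lower in energy. For this saddle point the calculation finds a barrier that comes to 25.4 kcal/mol in electronic energy above the separated molecules at ωB97M-V/def2-TZVP//B3LYP-D3(BJ)/def2-SVP in the gas phase.

Now walk through the kinds of energy, one at a time. Zero-point energy is the natural stop on the way, and next comes a barrier that comes to 27.7 kcal/mol in electronic energy with zero-point energy above the separated molecules at ωB97M-V/def2-TZVP//B3LYP-D3(BJ)/def2-SVP in the gas phase. The enthalpy of activation is the heat content of the saddle point minus that of the starting molecules, at constant pressure. This step has a barrier that comes to 26.7 kcal/mol in enthalpy above the separated molecules at ωB97M-V/def2-TZVP//B3LYP-D3(BJ)/def2-SVP in the gas phase. Free energy is the next kind, and here the saddle point stands at a barrier that comes to 41.5 kcal/mol in free energy (harmonic, 1 atm) above the separated molecules at ωB97M-V/def2-TZVP//B3LYP-D3(BJ)/def2-SVP in the gas phase. A different treatment of the low modes brings a barrier that comes to 42.3 kcal/mol in free energy (low modes after Grimme, 1 atm) above the separated molecules at ωB97M-V/def2-TZVP//B3LYP-D3(BJ)/def2-SVP in the gas phase. The standard state is one more choice. With the harmonic treatment we have a barrier that comes to 39.6 kcal/mol in free energy (harmonic, 1 M) above the separated molecules at ωB97M-V/def2-TZVP//B3LYP-D3(BJ)/def2-SVP in the gas phase, and with the Grimme treatment a barrier that comes to 40.4 kcal/mol in free energy (low modes after Grimme, 1 M) above the separated molecules at ωB97M-V/def2-TZVP//B3LYP-D3(BJ)/def2-SVP in the gas phase.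

Every number so far counts from the separated molecules. The two partners also form a complex, and the count can begin there instead. From that complex the calculation has a barrier that comes to 27.7 kcal/mol in electronic energy above the complex of the two partners at ωB97M-V/def2-TZVP//B3LYP-D3(BJ)/def2-SVP in the gas phase. In free energy the same start brings a barrier that comes to 33.5 kcal/mol in free energy (harmonic, 1 M) above the complex of the two partners at ωB97M-V/def2-TZVP//B3LYP-D3(BJ)/def2-SVP in the gas phase. How far apart do the two zeros lie? Counted from the complex of the two partners the barrier in electronic energy at B3LYP-D3(BJ)/def2-SVP in the gas phase is 3.4 kcal/mol higher than counted from the separated molecules. Keep basis-set superposition in mind: with a double-zeta basis, partners that sit close use each other's basis functions, so the complex and the saddle point both come out a few kcal/mol too low relative to the separated molecules.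

That leaves the question of where the step leads. The path ends with a -27.7 kcal/mol reaction energy in electronic energy between the minima at the two ends of the path at ωB97M-V/def2-TZVP//B3LYP-D3(BJ)/def2-SVP in the gas phase. The geometry level has a -26.4 kcal/mol reaction energy in electronic energy between the minima at the two ends of the path at B3LYP-D3(BJ)/def2-SVP in the gas phase.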